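`COC(=O)[C@@:9]12C[C@](C)(C=O)[C@@H:1]([CH:2]=[N:4]1)[N:3]=[N:7]2`

Take the bonds C9-N7 and N3-C1: are they made or broken in this step, and does any bond have to be made at all? You can read the answer off the reaction as drawn: `COC(=O)[C@@:9]12C[C@](C)(C=O)[C@@H:1]([CH:2]=[N:4]1)[N:3]=[N:7]2>>COC(=O)[C:9]1=[N:4][CH:2]=[CH:1][C@@](C)(C=O)C1.[N:3]#[N:7]`. As drawn, from left to right, this step is a retro-Diels-Alder loss of dinitrogen from the bicyclic adduct of an azine and an alkene.

Start with the left side, where you see one molecule. Its skeleton has two bridgehead carbons joined by three bridges of two atoms each. Which atoms are the bridgeheads? They are C9 and C1. The first bridge is N7 and N3, joined by a double bond. The second is N4 and C2, also joined by a double bond, with one hydrogen on C2. In the third bridge, a methylene carbon stands on C9 and is bonded to a carbon that carries a methyl group and a formyl group; that carbon is in turn bonded to C1. What else sits at the bridgeheads? C9 bears a methyl ester group, and C1 bears one hydrogen.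

Now the right side. What do you find there? You find two molecules: dinitrogen, made of N3 and N7, and a compound with one six-membered ring of five carbons and one nitrogen.

Which bonds are gone? C9-N7 and N3-C1 both break. Which are new? No pair of atoms that was apart on the left is bonded on the right. The new bonding lies in the drawn orders: N7-N3 rises to a triple bond, C9-N4 rises to a double bond, C1-C2 rises to a double bond, and C2-N4 drops to a single bond.

Both levels are run on one set of geometries, from B3LYP-D3(BJ)/def2-SVP; all energies are electronic energies in the gas phase; each reaction energy is taken between the separate, relaxed molecules of the two sides. This step's reaction energy reads -41.0 kcal/mol at B3LYP/def2-SVP and -35.3 kcal/mol at B3LYP-D3(BJ)/def2-SVP; that is a shift of +5.7 kcal/mol. Over 538 counted steps of this class, the same change of level shifts the reaction energy by +5.4 kcal/mol in the median, by +4.8 kcal/mol to +5.9 kcal/mol in eight of ten; this step, one of those counted, lies inside that span. Given a further step of the class, add 5.4 kcal/mol to its reaction energy at B3LYP/def2-SVP to estimate the one at B3LYP-D3(BJ)/def2-SVP, allowing 0.6 kcal/mol, as far as that span reaches from the median; the margin tells how well the one level can stand in for the other in this class, not how accurate either is. Applied to this step, the rule turns -41.0 kcal/mol into -35.6 kcal/mol (plus 5.4 kcal/mol); at B3LYP-D3(BJ)/def2-SVP the calculation gives -35.3 kcal/mol; the difference, 0.3 kcal/mol, is inside the margin.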